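Question: how does the exchange `C[N:2](O)[C@@H:7](O)[CH2:8][OH:5]>>C[N:2](O)[CH2:8][CH:7](O)[OH:5]` run along its path, and how high is its barrier?

Answer: as drawn, C7 carries a hydroxyl group and the nitrogen N2, and N2 itself bears a methyl group and a second hydroxyl group. Next to C7 stands the methylene carbon C8, which carries the hydroxyl oxygen O5. Two bonds form, C8-N2 and C7-O5, and two break, C8-O5 and C7-N2. N2 thus moves from C7 to C8 while O5 moves from C8 to C7, and C7 ends up with two oxygens. At the transition state the reacting atoms form a ring of four atoms.

The forecaster reasoned that nothing in the molecule would ease a four-centre exchange of this kind. It reasoned that the nitrogen lone pair was the better donor and that the carbon-nitrogen bond was weaker than the carbon-oxygen bond. N2 should therefore loosen from C7 and lean toward C8 as the opening event. Only then should O5 release C8 and close onto C7, so C7-N2 should change before C7-O5. The forecaster pictured the nitrogen transfer as largely complete before the oxygen transfer began, and it expected a path in two stages. The transition state should still be central, with both groups partway across at the energy maximum.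

In what comes now, unless something else is named, an energy here is an electronic energy at B3LYP-D3(BJ)/def2-SVP in the gas phase, and a barrier is counted from the minimum at the reactant end of the path. Likewise, by bond order is meant the Wiberg bond order in the IAO basis, by charge the IAO charge.

The atoms to watch are C7, C8, N2 and O5: 2% into the stretch of the path in which the bonds change, the electronic energy at B3LYP-D3(BJ)/def2-SVP in the gas phase stands at 28.7 kcal/mol above the minimum at the reactant end of the path; C8-N2 is 2.21 Å long (bond order 0.05), C7-O5 is 2.34 Å long (0.03), C8-O5 is 1.49 Å long (0.92), C7-N2 is 1.56 Å long (0.88).

Where does the transition state lie? The transition state lies at 49% of the stretch of the path in which the bonds change. The blind forecast that the transition state would be central holds: judged by how far the bond changes have come at the transition state, 50% on average (under 40% early, over 60% late), the transition state is central; the per cent of the stretch says where it lies on the way, which is another measure.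

How high is the barrier? The calculation gives a barrier of 98.7 kcal/mol in electronic energy above the minimum at the reactant end of the path at ωB97M-V/def2-TZVP//B3LYP-D3(BJ)/def2-SVP in the gas phase. The level of the geometry gives a barrier of 96.3 kcal/mol in electronic energy above the minimum at the reactant end of the path at B3LYP-D3(BJ)/def2-SVP in the gas phase. The blind forecast of 49.0 kcal/mol for the barrier in electronic energy above the minimum at the reactant end of the path at B3LYP-D3(BJ)/def2-SVP in the gas phase came out 47.3 kcal/mol too low.

In what sequence do the bonds change? Along the path C8-O5 changes before C7-O5. For these two bonds, C8-O5 is half changed at 40% of the stretch of the path in which the bonds change, and C7-O5 is half changed at 66% of that stretch. On the nitrogen side, C7-N2 is half changed at 45% of that stretch, and C8-N2 is half changed at 49% of that stretch. The guess that O5 would release C8 only after the nitrogen had moved does not hold: C8-O5 is half changed first. On the sequence at C7, the blind forecast that C7-N2 would change before C7-O5 along the path has the numbers leaning in its favour: they put C7-N2 ahead, though not by enough on every measure for a firm call. As for the profile, the forecast that the path would run in two stages does not hold: the path runs in one stage.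

The bonds to look at next are C8-N2 and C7-O5: 96% into the stretch of the path in which the bonds change, the electronic energy at B3LYP-D3(BJ)/def2-SVP in the gas phase stands at 32.7 kcal/mol above the minimum at the reactant end of the path; C8-N2 is 1.46 Å long (bond order 0.97), C7-O5 is 1.66 Å long (0.81), C8-O5 is 2.30 Å long (0.02), C7-N2 is 2.25 Å long (0.04).

At 96% of that stretch the path is not yet at its end: the energy there lies 32.9 kcal/mol above the minimum at the product end of the path. The calculation finds a reaction energy of -0.2 kcal/mol in electronic energy between the minima at the two ends of the path at B3LYP-D3(BJ)/def2-SVP in the gas phase.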